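`COC(=O)O[C:2]1=[CH:9][C@H:8]2CC[C@@H:6]1[C:1]2=[O:7]`

Bonds to be made and broken, starting from C8-C1 and C6-C1, are read from the labelled reaction `COC(=O)O[C:2]1=[CH:9][C@H:8]2CC[C@@H:6]1[C:1]2=[O:7]>>COC(=O)O[C:2]1=[CH:6]CC[CH:8]=[CH:9]1.[C-:1]#[O+:7]`. The step drawn here, read from left to right, is a cheletropic loss of carbon monoxide from a cyclic ketone to a diene. On the left stands a single bridged bicyclic ketone. Its six-membered carbon ring runs from C2 through C9 and C8, then through two methylene carbons to C6, and closes back to C2, with a double bond between C2 and C9. C1 spans the bridgehead carbons C6 and C8 as a one-atom bridge and carries O7 as its carbonyl oxygen. C2 bears a methyl carbonate group through an oxygen atom, while C6, C8 and C9 each carry one hydrogen. On the right stand two molecules. One is the diene, a six-membered carbon ring with the methyl carbonate group on C2. The other is carbon monoxide, drawn with a triple bond between C1 and O7, a formal negative charge on C1 and a formal positive charge on O7. C8-C1 breaks, and C6-C1 breaks. C8-C9 rises to a double bond, C2-C6 rises to a double bond, and C9-C2 drops to a single bond. No pair of atoms is joined on the right that was unjoined on the left. Both levels are run on one set of geometries, from B3LYP-D3(BJ)/def2-SVP; electronic energies in the gas phase are used throughout; a reaction energy is the difference between the separate, relaxed molecules of the two sides. At B3LYP-D3(BJ)/def2-SVP this step's reaction energy is 10.2 kcal/mol; at B3LYP-D3(BJ)/def2-TZVP it is 4.4 kcal/mol; that is a shift of -5.8 kcal/mol. In this class, with 454 steps counted, shifts run from -6.9 kcal/mol to -5.6 kcal/mol in eight cases of ten, with a median of -6.3 kcal/mol; this step is among those counted and lies inside that span. For a further step of this class, its reaction energy at B3LYP-D3(BJ)/def2-SVP less 6.3 kcal/mol stands for the one at B3LYP-D3(BJ)/def2-TZVP, give or take 0.7 kcal/mol (how far the span above reaches from its median); it is the shift's spread that the margin measures: how near either level comes to the true value is another matter. For this step the rule yields 10.2 kcal/mol less 6.3 kcal/mol, that is 3.9 kcal/mol; at B3LYP-D3(BJ)/def2-TZVP the calculation gives 4.4 kcal/mol; the difference, 0.5 kcal/mol, is inside the margin.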